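A: Here are the drawn structures: `O[C@@H](c1ccc(Cl)cc1)c1ccc(O[C@@H]2OC[C@@H](O)[C@H]([OH:2])[C@H]2O)cc1.CC(C)[C:4](=O)[n+:7]1ccc(N2CCCC2)cc1.CC(=O)[O-:1]>>CC(C)[C:4](=O)[O:2][C@@H]1[C@@H](O)[C@H](Oc2ccc([C@@H](O)c3ccc(Cl)cc3)cc2)OC[C@H]1O.CC(=O)[OH:1].c1c[n:7]ccc1N1CCCC1`. In kind, the step is an acyl transfer from an acyl pyridinium ion to an alcohol, with a carboxylate taking the proton.

B: Which atoms should I watch?

A: O2 is the hydroxyl oxygen on the ring carbon between the two other hydroxyl-bearing ring carbons of the sugar, and H2 is its hydrogen. C4 is the carbonyl carbon of the isobutyryl group. It is bonded to N7, the ring nitrogen with the positive charge. A pyrrolidine ring is bonded to the ring carbon opposite N7. O1 is the acetate oxygen with the negative charge. O2-C4 forms, H2-O1 forms, C4-N7 breaks and O2-H2 breaks. On the right stand the ester at O2, acetic acid and the neutral pyridine.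

B: What would one forecast from that alone?

A: The forecaster was shown the structures, the bonds that change, the method and the questions, but no number. It reasoned that the branched isopropyl group next to C4 would hinder the approach of O2. It expected the ring carbons next to O2 to add hindrance. The forecaster argued that the electron-donating pyrrolidine ring would strengthen the cation's hold on the acyl group. It thought this would make C4 less electrophilic.

B: Would anything offset those costs?

A: The forecaster thought neighbouring hydroxyl groups could stabilise the developing charge. It expected the acetate to pull the proton along. The barrier should come from that balance of costs and recoveries.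

B: And the two heavy-atom bonds at the saddle point?

A: The forecaster expected C4-N7 to stretch as the ring begins to depart. It expected O2-C4 to remain long.

B: So what does the calculation give?

A: The structures and energies are those of a neural network potential named OrbMol v2. The potential approximates ωB97M-V/def2-TZVPD. The electronic energies were corrected by a small network trained on similar steps at the potential's target DFT level. Gas-phase electronic energy is meant, measured from the minimum at the start of the path; at the start of the path the molecules lie together as one complex.

B: How does the bond to the pyridine nitrogen look?

A: The optimised structures have C4-N7 at 1.46 Å at the path's start and C4-N7 at 1.53 Å in the transition state. The guess of 1.68 Å for C4-N7 is 0.15 Å longer than the calculated value.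

B: And the bond to the sugar oxygen?

A: The computed geometry puts O2-C4 at 1.92 Å at the transition state. The guess of 1.80 Å for O2-C4 is 0.12 Å shorter than the calculated value. For the ester linkage the calculation returns O2-C4 at 1.35 Å at the end of the path.

B: What about the proton?

A: On the sugar side there is O2-H2 at 1.00 Å at the reactant end, along with an O2-H2 length of 1.29 Å at the transition state. On the acetate side the figures are H2-O1 at 1.14 Å at the saddle and H2-O1 at 0.98 Å at the path's end.

B: And the bond orders?

A: The bond orders are Wiberg's, taken from GFN2-xTB. The new bonds show an O2-C4 bond order of 0.34 in the transition state and an H2-O1 bond order of 0.51. The breaking bonds show a C4-N7 bond order of 0.82 and an O2-H2 bond order of 0.32.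

B: Now the energies. How high is the step?

A: Overall the step has a reaction energy of -12.2 kcal/mol between the two end minima, the products staying together as one complex. Its height is a barrier of 13.9 kcal/mol. The blind guess of 10.0 kcal/mol for the barrier lies 3.9 kcal/mol under the calculated value. Only one starting arrangement and conformer of the partners was followed. Zero-point energy is left out of the electronic energies, while a hydrogen moves in this step. Not drawn is a hydrogen bond at all three points, from a hydroxyl hydrogen that stays on its atom to an oxygen (two bonds from O1). A hydrogen bond that is not drawn joins another hydroxyl hydrogen that stays on its atom to a carbonyl oxygen at the end. The path ends with the pyridine off the carbon, and a shallow adduct in between cannot be ruled out at the reference level.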